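The forecaster could see the structures, the bonds that change, the level of theory and the medium; it could see no number of the calculation, neither an energy nor a length. The step as drawn is `C1CC1[NH2+:1][BH3-:6].CC(C)[N:4]=[CH2:9]>>C1CC1[NH:1][BH2:6].CC(C)[NH:4][CH3:9]`. As drawn, from left to right, this step is a transfer of two hydrogens from an amine borane to an imine. Partner A is `[BH3-:6][NH2+:1]C1CC1`, which bears N1, H6, B6 and H1, and partner B is `[CH2:9]=[N:4]C(C)C`, which bears N4 and C9. In partner A, N1 carries the cyclopropyl group, H1, one other hydrogen and the boron atom B6, and the drawing gives N1 a positive and B6 a negative formal charge. B6 carries H6 and two other hydrogens. In partner B, N4 carries the isopropyl group and a double bond to C9, a methylene end. Across the drawn step, two bonds form, H1-N4 and H6-C9, and two bonds break, H1-N1 and B6-H6. C9-N4 drops to a single bond, and the products are drawn without formal charges, with N1 still joined to B6. In the product from partner B, C9 has become a methyl group on N4, which now bears the former H1.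

The forecaster pictured H6 moving to C9 as a hydride and H1 moving to N4 as a proton. It reasoned that the borohydride end of partner A was the most electron-rich site and that the unsubstituted C9 was fairly electrophilic, so the hydride transfer should lead. The forecaster expected the proton transfer to lag because N4 would become strongly basic only once negative charge had built up on it through hydride delivery. The isopropyl group was thought to make N4 a better proton acceptor. The cyclopropyl group was thought to make H1 somewhat more acidic, but it was thought to leave the ordering unchanged. H6-C9 should then still be long at the transition state, and H1-N1 should be stretched only a bit over its equilibrium length. The forecaster reasoned that the barrier would come mainly from the cost of breaking B6-H6 before the new bonds had matured. It thought that the cyclic arrangement would keep the barrier beneath that of a stepwise ionic path. The forecaster concluded that the transition state would sit centrally overall, with an advanced hydride leg and an early proton leg averaging to a central position.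

The calculation locates a saddle point with a single imaginary frequency of 1333i cm-1, and along the path the bonds change in one stage. At C9, the optimised structure has H6-C9 measuring 1.50 Å at the transition state. The forecast of 1.50 Å for H6-C9 came out exactly right, which counts as a hit. The bond then settles at H6-C9 measuring 1.11 Å at the product end of the path. On the side of N1, the path starts with H1-N1 measuring 1.04 Å at the reactant end of the path and reaches H1-N1 measuring 1.24 Å at the transition state. The forecast of 1.12 Å for H1-N1 came out 0.12 Å too short. The boron side shows B6-H6 measuring 1.23 Å at the reactant end of the path and B6-H6 measuring 1.36 Å at the transition state. The receiving nitrogen N4 shows H1-N4 measuring 1.35 Å, with H1-N4 measuring 1.02 Å at the product end of the path. For the vibration across the saddle, H1-N4 makes up 43% of the stretching of the four forming and breaking bonds in the imaginary mode, and H1-N1 makes up 42% of the stretching of the four forming and breaking bonds in the imaginary mode. H6-C9 makes up 9% of the stretching of the four forming and breaking bonds in the imaginary mode, and B6-H6 makes up 6% of the stretching of the four forming and breaking bonds in the imaginary mode.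

With the geometry in hand, the energy of this saddle point is the next question. Unless the sentence names something else, read every energy as enthalpy at ωB97M-V/def2-TZVP on geometries from B3LYP-D3(BJ)/def2-SVP in the gas phase and every barrier as measured from the complex of the two partners. The calculation gives a 20.8 kcal/mol barrier in enthalpy above the complex of the two partners at ωB97M-V/def2-TZVP//B3LYP-D3(BJ)/def2-SVP in the gas phase. The blind forecast of 22.0 kcal/mol for the barrier in enthalpy above the complex of the two partners at ωB97M-V/def2-TZVP//B3LYP-D3(BJ)/def2-SVP in the gas phase came out 1.2 kcal/mol too high, which counts as a hit. The step closes with a -19.9 kcal/mol reaction energy in enthalpy between the minima at the two ends of the path at ωB97M-V/def2-TZVP//B3LYP-D3(BJ)/def2-SVP in the gas phase.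

The remaining numbers concern the electrons. The bond orders are of Wiberg's kind, in the IAO basis and the charges are IAO charges, at B3LYP-D3(BJ)/def2-SVP. The bond order of H1-N4 at the transition state, 0.40, and that of H6-C9, 0.35, are about the same, and the bond order of H1-N1 at the transition state, 0.50, is smaller than that of B6-H6, 0.58. Between the heavy atoms, the saddle point holds a C9-N4 bond order of 1.47 at the transition state and a B6-N1 bond order of 0.92. On charge, partner A has given up 0.09 e of charge at the transition state, and partner B has taken up 0.09 e of charge at the transition state. How far has each bond come? H1-N4 stands at 37% of its change in bond order at the transition state, and H6-C9 stands at 37% of its change in bond order. H1-N1 stands at 38% of its change in bond order, and B6-H6 stands at 41% of its change in bond order. At the transition state, H1-N4, H6-C9, H1-N1 and B6-H6 are about equally far along, with a synchronicity of 0.98 at the transition state. The forecast of an advanced hydride leg and a lagging proton leg does not hold. The four forming and breaking bonds have made 38% of their change in bond order on average at the transition state. The blind forecast that the transition state would be central does not hold: this is an early transition state.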